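In `C[CH2:3][OH:6].c1coc(C[CH:8]=[O:2])c1>>C[CH:3]=[O:6].c1coc(C[CH2:8][OH:2])c1`, C3 carries a methyl group, a hydroxyl group and H3, while C8 is an aldehyde carbon joined through a methylene group to a furan ring. The step drawn here, read from left to right, is an uncatalysed transfer of two hydrogens from an alcohol to a carbonyl group. H3-C3 and O6-H6 break, H3-C8 and H6-O2 form, C3-O6 rises to a double bond, and C8-O2 drops to a single bond.

The forecaster reasoned that the partners are of one class and that the exchange should be nearly balanced. It reasoned that the furan ring would stay out of conjugation with the carbonyl group. The forecaster thought the substituent on C8 would tolerate the alcohol form marginally better. The step should then be very slightly downhill. The forecaster judged the barrier to be demanding with no metal or acid to polarise the carbonyl group. The hydride would have to leave a saturated carbon for a weakly electrophilic carbonyl carbon. The proton transfer between the two oxygens should do little to lower that cost.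

Every figure that comes next belongs to one and the same saddle point. The setting, unless another is named: electronic energy, ωB97M-V/def2-TZVP//B3LYP-D3(BJ)/def2-SVP, the gas phase, with a barrier measured from the separated molecules. On this footing the calculation finds a 25.8 kcal/mol barrier at ωB97M-V/def2-TZVP//B3LYP-D3(BJ)/def2-SVP in the gas phase, in electronic energy, above the separated molecules. Concerning the climb, the blind forecast of 38.0 kcal/mol for the barrier in electronic energy above the separated molecules at ωB97M-V/def2-TZVP//B3LYP-D3(BJ)/def2-SVP in the gas phase was 12.2 kcal/mol too high.

The kind of energy is the first thing to vary. Its next form gives a 23.3 kcal/mol barrier at ωB97M-V/def2-TZVP//B3LYP-D3(BJ)/def2-SVP in the gas phase, in electronic energy with zero-point energy, above the separated molecules. Then comes a 22.5 kcal/mol barrier at ωB97M-V/def2-TZVP//B3LYP-D3(BJ)/def2-SVP in the gas phase, in enthalpy, above the separated molecules. The free energy of activation is the free-energy difference between the transition state and the chosen starting point, the quantity that governs the rate of the step. The computed value is a 35.1 kcal/mol barrier at ωB97M-V/def2-TZVP//B3LYP-D3(BJ)/def2-SVP in the gas phase, in free energy (harmonic, 1 atm), above the separated molecules. A different treatment of the soft vibrations yields a 36.0 kcal/mol barrier at ωB97M-V/def2-TZVP//B3LYP-D3(BJ)/def2-SVP in the gas phase, in free energy (low modes after Grimme, 1 atm), above the separated molecules. With a change of standard state, the values are a 33.2 kcal/mol barrier at ωB97M-V/def2-TZVP//B3LYP-D3(BJ)/def2-SVP in the gas phase, in free energy (harmonic, 1 M), above the separated molecules and a 34.1 kcal/mol barrier at ωB97M-V/def2-TZVP//B3LYP-D3(BJ)/def2-SVP in the gas phase, in free energy (low modes after Grimme, 1 M), above the separated molecules.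

The starting point of the count can be varied as well. The two partners meet in a complex before the transition state, and the calculation finds a 33.7 kcal/mol barrier at ωB97M-V/def2-TZVP//B3LYP-D3(BJ)/def2-SVP in the gas phase, in electronic energy, above the complex of the two partners. Beside it stands a 31.2 kcal/mol barrier at ωB97M-V/def2-TZVP//B3LYP-D3(BJ)/def2-SVP in the gas phase, in free energy (harmonic, 1 M), above the complex of the two partners. Counted from the complex of the two partners the barrier in electronic energy at B3LYP-D3(BJ)/def2-SVP in the gas phase is 12.0 kcal/mol higher than counted from the separated molecules. One caution: in a basis of this size each partner borrows the other's basis functions once the two are close, which lowers the complex and the transition state by a few kcal/mol against the separated molecules (basis-set superposition).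

What remains is where the step leads. The path has a -0.6 kcal/mol reaction energy at B3LYP-D3(BJ)/def2-SVP in the gas phase, in electronic energy, between the minima at the two ends of the path. It also has a -1.5 kcal/mol reaction energy at ωB97M-V/def2-TZVP//B3LYP-D3(BJ)/def2-SVP in the gas phase, in electronic energy, between the minima at the two ends of the path. The step shows a -3.2 kcal/mol reaction energy at ωB97M-V/def2-TZVP//B3LYP-D3(BJ)/def2-SVP in the gas phase, in electronic energy, between the separate, relaxed molecules of the two sides. The blind forecast of -1.0 kcal/mol for the reaction energy in electronic energy between the separate, relaxed molecules of the two sides at ωB97M-V/def2-TZVP//B3LYP-D3(BJ)/def2-SVP in the gas phase was 2.2 kcal/mol too high.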